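In the step `N[c:7]1[n:5][n:1][o:6][n:4]1>>N[C:7]#[N+:4][O-:6].[N:1]#[N:5]` two bonds break, C7-N5 and O6-N1. The starting material as drawn is a ring of five atoms, one carbon, three nitrogens and one oxygen, with an amino group on the carbon. The products as drawn are dinitrogen and an open chain that keeps the amino group and ends in a negatively charged oxygen next to a positively charged nitrogen. In the calculation, where the path ends, the product molecules lie side by side in one complex.

Reactant end of the path, transition state, product end: in that order, the Wiberg orders (IAO basis, at B3LYP-D3(BJ)/def2-SVP) of the bonds that change: C7-N5 1.17, 0.61, 0.01; O6-N1 1.14, 0.34, 0.01; C7-N4 1.53, 1.74, 2.23; N4-O6 1.08, 1.42, 1.42; N1-N5 1.69, 2.47, 2.98.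

O6-N1 is the link from the ring oxygen to the departing pair of nitrogens, and C7-N5 is the link from that pair to the carbon bearing the amino group. The computed bond orders show that among the bonds that form or break the one furthest along at the transition state is O6-N1, which breaks, at 70% of its change in bond order; the one least far along is C7-N5, which breaks, at 48%.

Atom by atom, the IAO charge, at B3LYP-D3(BJ)/def2-SVP, in e at the reactant end of the path, the transition state, the product end: C7 0.29, 0.15, 0.06; N4 -0.18, 0.10, 0.25; O6 -0.07, -0.28, -0.39; N1 0.06, -0.01, 0.02; N5 -0.19, -0.04, -0.03.

O6 is the ring oxygen, drawn neutral in the ring and with a formal negative charge in the chain. According to the calculation, among the labelled atoms O6 has become more negative by 0.21 e on the way to the transition state, more than any other. N4 is the ring nitrogen that sits between the carbon and the oxygen and stays bonded to both; the chain is drawn with a formal positive charge on it. By the computed charges, on the way to the transition state N4 has become more positive by 0.28 e: the largest such shift among the labelled atoms. Most of the shift in charge on the labelled atoms is done by the transition state. Reactant end of the path, transition state, product end: in that order, the sum of the Wiberg orders of the changing bonds that end at one atom: O6 (O6-N1 and N4-O6): 2.22, 1.76, 1.43, the transition state's neither the lowest nor the highest of the three by as much as 0.10; N4 (C7-N4 and N4-O6): 2.61, 3.16, 3.65, the transition state's neither the lowest nor the highest of the three by as much as 0.10.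

For opening the ring and releasing dinitrogen, the calculation gives a barrier in electronic energy above the minimum at the reactant end of the path at ωB97M-V/def2-TZVP//B3LYP-D3(BJ)/def2-SVP in the gas phase that comes to 22.0 kcal/mol.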